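`C/C(CC#N)=[C:3]1\[CH2:2][C:9](=O)[O:8]1`

Which bonds have to be made and broken among C2, C3, O8 and C9 on the way through `C/C(CC#N)=[C:3]1\[CH2:2][C:9](=O)[O:8]1>>CC(CC#N)=[C:3]=[O:8].O=[C:9]=[CH2:2]`? As drawn, from left to right, this step is a [2+2] cycloreversion of a 4-alkylidene beta-lactone to two ketenes.

The reactant `C/C(CC#N)=[C:3]1\[CH2:2][C:9](=O)[O:8]1` is a four-membered lactone. Its ring runs from C3 to C2, on to C9, on to O8 and back to C3. C2-C3 breaks and C9-O8 breaks: these two ring bonds lie opposite each other, and both are gone on the product side.

What is new on the product side? As drawn, no two atoms that stand apart in the reactant are joined in the products. The new double bonds lie in the two ring bonds that stay: C2-C9 rises to a double bond, and O8-C3 rises to a double bond.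

What does each part of the ring become? One product, `CC(=[C:3]=[O:8])CC#N`, holds C3 and O8: C3 is the middle carbon of a ketene, and O8 is its oxygen. The other product, `[CH2:2]=[C:9]=O`, holds C2 and C9, with C9 as the middle carbon of the second ketene.

What sits at the reacting atoms? C3 carries the alkylidene carbon, which bears a methyl group and a cyanomethyl group and forms the substituted end of the first ketene. C9 carries the carbonyl oxygen, the oxygen of the second ketene. C2 is a methylene, the unsubstituted end of that ketene.

Both reaction energies are taken between the separate, relaxed molecules of the two sides, the reactant side's energy being taken off the product side's; in this class one molecule becomes two; geometries, harmonic frequencies and energies are all computed at B3LYP-D3(BJ)/def2-SVP in the gas phase; free energies are for ideal gases at 298.15 K, each species at 1 atm. This step's reaction energy is 31.7 kcal/mol in electronic energy and 14.8 kcal/mol in free energy: a correction of -16.9 kcal/mol. The entropy term alone comes to -13.5 kcal/mol: two molecules move and turn freely where one did, and what was vibration is now free motion; zero-point energy and thermal enthalpy make up the other -3.4 kcal/mol of the correction. Across all classes, over 8,144 computed steps in which one molecule becomes two (none larger than 24 non-hydrogen atoms), the corrections centre on a median of -15.1 kcal/mol, with four in five between -17.1 kcal/mol and -13.3 kcal/mol; where no class is known, take 15.1 kcal/mol off the electronic reaction energy and keep a margin of 2.0 kcal/mol. That margin comes from the steps counted, most of which lose a small molecule, and does not hold for every class: many steps that split a molecule take off about 18 kcal/mol. -17.2 kcal/mol is the median correction of 54 counted steps of this one class; four in five of them lie from -17.7 kcal/mol to -16.9 kcal/mol; this step lies at the upper end of that range. For a further step of the class: take 17.2 kcal/mol off its electronic reaction energy to obtain the one in free energy; margin 0.5 kcal/mol, that range's farthest reach from its median; neither margin says how accurate a reaction energy is at this level: each measures the spread of the correction. Worked on this step, the rule by the count of molecules gives 16.6 kcal/mol; computed: 14.8 kcal/mol; 1.8 kcal/mol apart, inside the count's margin of 2.0 kcal/mol. With the class's median instead, 31.7 kcal/mol less 17.2 kcal/mol makes 14.5 kcal/mol, 0.3 kcal/mol away from the computed 14.8 kcal/mol, inside the class's margin of 0.5 kcal/mol; the nearer estimate is the class's.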